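Before trusting any picture of this reaction, it is worth listing what the drawings alone show. The first partner, `C/[N+:6]([CH2-:8])=[CH:4]/C#N`, has a positively charged nitrogen N6 that carries a methyl group. On one side of N6 stands the methylene carbon C8, drawn with the negative charge; on the other side stands C4, drawn with a double bond to N6 and bearing a cyano group and one hydrogen. The second partner, `COC[C:7]#[CH:1]`, is an alkyne. Its end carbon C1 bears only a hydrogen, while C7 carries a methoxymethyl group. The product is `COC[C:7]1=[CH:1][C@@H:4](C#N)[N:6](C)[CH2:8]1`, a five-membered ring holding one nitrogen and four carbons.

Comparing the two sides tells which bonds are involved. C4-C1 forms, and C8-C7 forms. C1-C7, drawn as a triple bond in the alkyne, is drawn as a double bond in the ring, and N6-C4 drops from a double bond to a single bond. The formal charges on N6 and C8 are gone in the product, and the cyano group still stands on C4, the methoxymethyl group on C7.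

That is all the drawings can tell. What remains open? How high is the barrier? Where on the path does the transition state lie? Do the two new bonds close in one stage or in two? And how far has each of them come at the top?

To speak of how far a bond has come, a yardstick has to be named: bond orders are Wiberg bond orders in the IAO basis. An energy also needs its convention: what follows is electronic energy at B3LYP-D3(BJ)/def2-SVP in the gas phase wherever nothing else is named, with each barrier counted from the complex of the two partners.

The question of height comes next. At the level of the geometries the climb comes out as a 5.4 kcal/mol barrier in electronic energy above the complex of the two partners at B3LYP-D3(BJ)/def2-SVP in the gas phase. A sceptic asks for a second opinion on the same geometries, and that is a 6.7 kcal/mol barrier in electronic energy above the complex of the two partners at ωB97M-V/def2-TZVP//B3LYP-D3(BJ)/def2-SVP in the gas phase.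

Where does this top stand? In the calculation, the transition state lies at 30% of the stretch of the path in which the bonds change. As a verdict on its character, judged by how far the bond changes have come, the transition state is early. On the two carbon-carbon contacts at that point, C8-C7 and C4-C1 are about equally far along at the transition state. On the shape of the whole course, along the path the bonds change in one stage.

Now the path itself can be walked. The thing to look at beyond the top is the pair of carbon-carbon distances, with the bond orders that belong to them, and the energy at the same place. In the middle of the stretch, at 50% of the stretch of the path in which the bonds change the electronic energy at B3LYP-D3(BJ)/def2-SVP in the gas phase is 0.6 kcal/mol below the complex of the two partners, with C4-C1 at 2.25 Å (bond order 0.47), C8-C7 at 2.09 Å (0.54).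

What is left to check is the product end. There the two distances are to be held against the length of a carbon-carbon single bond, and the energy tells what the ring closure has given back. The computed path shows that at 98% of that stretch the energy is -52.4 kcal/mol, with C4-C1 at 1.62 Å (bond order 0.93), C8-C7 at 1.56 Å (0.97).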